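Look at the board with me. Today's step is this one: `[CH:2]#[N+:1][S-:7].C[C:4](C)=[CH:5]c1ccccc1Cl>>C[C:4]1(C)[S:7][N:1]=[CH:2][C@@H:5]1c1ccccc1Cl`. Picture someone who sees only these structures. The forecaster thought at once that both new bonds would form in a single transition state but should not form in step.

As drawn, from left to right, this step is a 1,3-dipolar cycloaddition of a nitrile sulfide to an alkene. Partner A is `[CH:2]#[N+:1][S-:7]`, which bears N1, C2 and S7, and partner B is `C[C:4](C)=[CH:5]c1ccccc1Cl`, which bears C4 and C5.

Before going on, read the drawing with me. C2 bears one hydrogen and is triple-bonded to N1, and N1 is joined to S7. N1 carries the formal plus charge and S7 the formal minus charge. C4 bears two methyl groups, and C5 bears one hydrogen and the ortho-chloro aryl ring. Two bonds form, C2-C5 and S7-C4, while C2-N1 drops to a double bond and C5-C4 drops to a single bond. The product holds a five-membered ring.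

What would you have said about those two new bonds? The forecaster reasoned that the carbon end of the dipole would carry the larger coefficient in a low-lying empty orbital. It expected the methyl groups on C4 to push electron density toward C5, and it expected the aryl ring to spread that density. The forecaster concluded that C2-C5 should be the stronger contact at the saddle point. The sulfur end should be large and soft, and it should have to approach a C4 shielded by the gem-dimethyl pair. The forecaster expected S7-C4 to stay long for both reasons.

And the height of the climb? The forecaster judged the dipole reactive and weakly stabilized. It expected the gem-dimethyl pair and the lost conjugation between alkene and aryl ring to push the cost up somewhat. And the look of the saddle point? The forecaster pictured one bond moderately advanced, the other barely begun and the dipole only partly bent. It judged that the transition state would be central.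

Now leave the forecast and turn to the calculation. What kind of point have you got? The optimised saddle point has a single imaginary frequency of 365i cm-1. Along the path the bonds change in one stage.

Start with the new carbon-carbon contact, where the structure has C2-C5 measuring 2.20 Å at the transition state. The forecast of 2.20 Å for C2-C5 came out exactly right, which counts as a hit. Move to the sulfur end of the dipole, and you find S7-C4 measuring 2.87 Å. The forecast of 2.65 Å for S7-C4 came out 0.22 Å too short. Where do these two bonds finish? You read C2-C5 measuring 1.52 Å at the product end of the path and S7-C4 measuring 1.88 Å.

Fix your terms for the next part: bond orders are Wiberg bond orders in the IAO basis and charges are IAO charges, at B3LYP-D3(BJ)/def2-SVP. How far have the bonds come at the saddle point? The two new ones show a bond order of 0.29 for C2-C5 at the transition state and a bond order of 0.21 for S7-C4. The two old ones show a bond order of 2.24 for C2-N1 and a bond order of 1.54 for C5-C4. Put that as progress: C2-C5 has made 30% of its change in bond order, and S7-C4 has made 23% of its change in bond order. On average the two forming bonds stand at 26% of their change in bond order. The calculation also assigns a synchronicity of 0.87 at the transition state. Now look at the imaginary mode itself: of the stretching of the two forming bonds in the imaginary mode, C2-C5 makes up 81%. The blind forecast that the transition state would be central does not hold: the saddle point is early.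

What about the electrons? Partner A has taken up 0.05 e of charge at the transition state, and partner B has given up 0.05 e of charge at the transition state. Turn to the frontier orbitals of the two partners: the gap from the HOMO of partner A to the LUMO of partner B at B3LYP-D3(BJ)/def2-SVP, 5.3 eV, and the gap from the HOMO of partner B to the LUMO of partner A at B3LYP-D3(BJ)/def2-SVP, 5.5 eV, are about the same.

Now for the energies. Energies are given in electronic energy at ωB97M-V/def2-TZVP//B3LYP-D3(BJ)/def2-SVP in the gas phase, unless something else is named, and a barrier is counted from the complex of the two partners. What does it cost to bring the partners into shape? The electronic distortion energy of partner A at B3LYP-D3(BJ)/def2-SVP in the gas phase, 15.0 kcal/mol, is larger than that of partner B, 7.5 kcal/mol. Then let them attract each other. The 15.0 kcal/mol of electronic energy to distort partner A, the 7.5 kcal/mol of electronic energy to distort partner B and the electronic interaction energy of -17.9 kcal/mol between them add up to the barrier of 4.6 kcal/mol in electronic energy above the separated molecules at B3LYP-D3(BJ)/def2-SVP in the gas phase. Next comes a barrier of 12.6 kcal/mol in electronic energy above the complex of the two partners at B3LYP-D3(BJ)/def2-SVP in the gas phase. One caution: in a basis of this size each partner borrows the other's basis functions once the two are close, which lowers the complex and the transition state by a few kcal/mol against the separated molecules (basis-set superposition).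

Does a continuum of solvent touch that climb? Going from the gas phase to the SMD (solvation model based on density) continuum model of toluene at B3LYP-D3(BJ)/def2-SVP, in electronic energy, raises the barrier, counted from the separated molecules, by 2.4 kcal/mol. Take the second medium as well: going from the gas phase to the SMD (solvation model based on density) continuum model of acetonitrile at B3LYP-D3(BJ)/def2-SVP, in electronic energy, raises the barrier, counted from the separated molecules, by 3.4 kcal/mol.

Where does the path end? The calculation arrives at a reaction energy of -45.9 kcal/mol in electronic energy between the minima at the two ends of the path at ωB97M-V/def2-TZVP//B3LYP-D3(BJ)/def2-SVP in the gas phase.

One question remains for you: how high is the climb from the complex? The answer is a barrier of 16.1 kcal/mol in electronic energy above the complex of the two partners at ωB97M-V/def2-TZVP//B3LYP-D3(BJ)/def2-SVP in the gas phase. The blind forecast of 13.0 kcal/mol for the barrier in electronic energy above the complex of the two partners at ωB97M-V/def2-TZVP//B3LYP-D3(BJ)/def2-SVP in the gas phase came out 3.1 kcal/mol too low.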